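The forecaster pictured two molecules closing to one five-membered ring: `CC(C)/[CH:2]=[S+:7]/[O-:9].CCO[C:6](C)=[CH2:1]>>CCO[C@:6]1(C)[C@H:2](C(C)C)[S:7][O:9][CH2:1]1`. The step drawn here, read from left to right, is a 1,3-dipolar cycloaddition of a sulfine (a thiocarbonyl oxide) to an alkene. Partner A is `CC(C)/[CH:2]=[S+:7]/[O-:9]`, which bears C2, S7 and O9, and partner B is `[CH2:1]=[C:6](C)OCC`, which bears C1 and C6.

Read from the drawing, two bonds form, C2-C6 and O9-C1. C2 carries the isopropyl group and one hydrogen, C6 carries a methyl and an ethoxy group, and C1 is a methylene end. The new ring holds C2, S7, O9, C1 and C6, with S7 bonded to O9 and to C2.

The forecaster reasoned that C2-C6 would lag at the transition state and be long because it would join two substituted carbons. O9-C1 should be much further along and fairly short, since it would pair a small oxygen end with a methylene end. The forecaster argued that the ethoxy group on C6 would stabilize positive character there as O9 began to bond to C1. The forecaster judged that the transition state would be central in overall progress, with the two bonds unequal. The forecaster reasoned that partner A would be a reactive dipole and partner B a good partner for it. It reasoned that the pairing of the ends would be the less favourable one and that the C2-C6 contact would carry a cost. It expected a barrier above the complex that would reflect this balance.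

The first thing to measure is the pair of contacts that close the ring. The optimised structure has C2-C6 measuring 2.23 Å at the transition state, and the forecast of 2.45 Å for C2-C6 came out 0.22 Å too long. On the oxygen side the computed structure has O9-C1 measuring 2.07 Å, and the forecast of 2.05 Å for O9-C1 came out 0.02 Å too short, which counts as a hit. The closed ring has C2-C6 measuring 1.56 Å at the product end of the path and O9-C1 measuring 1.42 Å.

How far have the bonds come by this point? The charges are IAO charges and the bond orders are of Wiberg's kind, in the IAO basis, at B3LYP-D3(BJ)/def2-SVP. The new contacts carry C2-C6 with a bond order of 0.38 at the transition state and O9-C1 with a bond order of 0.38. Inside the partners stand C2-S7 with a bond order of 1.27, C6-C1 with a bond order of 1.41 and S7-O9 with a bond order of 1.11. C2-C6 and O9-C1 are about equally far along at the transition state. They are more evenly advanced than in the blind forecast, which put O9-C1 much further along. Expressed as progress, on average the two forming bonds stand at 39% of their change in bond order at the transition state. The blind forecast that the transition state would be central does not hold: the transition state is early. Along the path the bonds change in one stage.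

Between the two molecules, partner A has taken up 0.15 e of charge at the transition state, and partner B has given up 0.15 e of charge at the transition state. Among the frontier orbitals, the gap from the HOMO of partner A to the LUMO of partner B at B3LYP-D3(BJ)/def2-SVP, 7.6 eV, is larger than the gap from the HOMO of partner B to the LUMO of partner A at B3LYP-D3(BJ)/def2-SVP, 4.1 eV.

What remains is the height of the climb. Barriers are counted from the complex of the two partners; unless something else is named they are given in electronic energy, in the gas phase, at ωB97M-V/def2-TZVP//B3LYP-D3(BJ)/def2-SVP. The path computed for this step runs through the exo saddle point. Endo and exo go by the alkene's methyl group here, and not by its ether group. The cost of distorting the partners comes up next. The electronic distortion energy of partner B at B3LYP-D3(BJ)/def2-SVP in the gas phase, 14.3 kcal/mol, is smaller than that of partner A, 16.9 kcal/mol. The whole step carries a -19.2 kcal/mol reaction energy in electronic energy between the minima at the two ends of the path at ωB97M-V/def2-TZVP//B3LYP-D3(BJ)/def2-SVP in the gas phase. Now the climb from the complex, method by method. On the geometries optimised at B3LYP-D3(BJ)/def2-SVP, the saddle point's and those of the minima on both sides, the barrier in electronic energy above the complex of the two partners in the gas phase comes to 23.9 kcal/mol at B3LYP-D3(BJ)/def2-SVP, 27.5 kcal/mol at B3LYP/6-31G(d), 23.8 kcal/mol at B3LYP-D3(BJ)/6-31G(d), 28.2 kcal/mol at ωB97X-D/def2-SVP and 33.5 kcal/mol at ωB97M-V/def2-TZVP. The blind forecast of 18.0 kcal/mol for the barrier in electronic energy above the complex of the two partners at ωB97M-V/def2-TZVP//B3LYP-D3(BJ)/def2-SVP in the gas phase came out 15.5 kcal/mol too low.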